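What barrier does this step have in two kinds of calculation, and what do I allow for on a next step like it? Begin with the groups on the reacting atoms, as drawn in `C[C:8](=[C:2]=O)[CH:6](C)N>>C[CH:8]1[C:2](=O)[C:6]1(C)N`. A carbon-carbon bond forms, a carbon-hydrogen bond forms, a carbon-hydrogen bond breaks and a carbon-carbon double bond becomes a single bond: this step and the other members of its class, steps that start from one molecule, taken from a public data set and computed anew, share this pattern of bonds. Of a structure only the changing bonds, and which of them have an atom in common, decide on membership; 9 non-hydrogen atoms is the largest member's size. The reactant is a ketene. C2 carries the oxygen by a double bond and is also double-bonded to C8. C8 carries a methyl group and is joined to C6. C6 is a saturated carbon that carries a methyl group, an amino group and H6. In this one step, the C6-H6 bond breaks and the C8-H6 bond forms, which places the hydrogen on the neighbouring carbon. The C6-C2 bond forms as well, and C8-C2 drops to a single bond. At the saddle point the reacting atoms C8, H6, C6 and C2 form a ring of four atoms. The product is a cyclopropanone, with a new three-membered ring of C2, C6 and C8: C2 is now a ketone carbon, C8 bears its methyl group and the former H6, and C6 bears its methyl and amino groups. Geometries from B3LYP-D3(BJ)/def2-SVP; on them electronic energies in the gas phase, barriers from the minimum at the reactant end of the path. Between M06-2X/def2-TZVP and ωB97M-V/def2-TZVP this step's barrier moves by -2.3 kcal/mol: from 68.6 kcal/mol to 66.3 kcal/mol. That move has a median of -0.5 kcal/mol in its class (53 steps computed alike) and runs from -2.0 kcal/mol to +0.8 kcal/mol in eight of ten: this step lies under the lower end of that span. A small median move, -0.5 kcal/mol: the allowance is what to mind; for a next step computed alike expect the barrier at ωB97M-V/def2-TZVP within 1.5 kcal/mol of its barrier at M06-2X/def2-TZVP plus the class's median: eight of ten or more of the counted steps lay inside. 2.3 kcal/mol is this step's miss with nothing added, 1.8 kcal/mol its miss with the median added (68.6 kcal/mol gives 68.1 kcal/mol, against 66.3 kcal/mol at ωB97M-V/def2-TZVP); the second is outside the allowance. This step belongs to the 53 steps counted.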